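What can I say about this barrier before anything is computed for this molecule? I start from the drawings and nothing else.

The reactant is `C[C:1](=O)[N:7](C)[C:6]1(C)C[CH:3]1C`. I read it slowly. C1 is the carbon of an acetyl group, and it is bonded to the nitrogen N7. N7 also carries a methyl group and is bonded to C6. C6 is a ring carbon of a three-membered ring, and it bears a methyl group of its own. C3 is another carbon of that ring, also with a methyl group, and it is bonded to C6.

Now the product, `C[C:1](=O)[CH:3](C)C/[C:6](C)=[N:7]\C`. The small ring is gone. C1 still has its oxygen and its methyl group, but now it hangs on C3. N7 has let go of C1 and is drawn with a double bond to C6.

I list the changes. C3-C1 forms. C6-C3 breaks, and that opens the ring. N7-C1 breaks, and that frees the acetyl group from nitrogen. C6-N7 rises to a double bond. The four reacting atoms are C1, C3, C6 and N7, and at the saddle point they form a ring of four atoms. I commit to that reading: the acetyl group moves from N7 to C3 while the ring bond next to it opens.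

How high is the climb for this molecule itself? I fix the convention before I quote an energy: the level is ωB97M-V/def2-TZVP//B3LYP-D3(BJ)/def2-SVP in the gas phase and the energies are given in electronic energy, unless something else is named; a barrier is counted from the minimum at the reactant end of the path. For this acetyl shift the calculation finds a barrier of 80.6 kcal/mol in electronic energy above the minimum at the reactant end of the path at ωB97M-V/def2-TZVP//B3LYP-D3(BJ)/def2-SVP in the gas phase. Across the step it gives a reaction energy of 4.1 kcal/mol in electronic energy between the minima at the two ends of the path at ωB97M-V/def2-TZVP//B3LYP-D3(BJ)/def2-SVP in the gas phase.

Now I step back. Which relatives can I lean on, and what makes them relatives?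

The class is defined by the bonds that form, break and change their bond order (C3-C1 forms, C6-C3 and N7-C1 break, and C6-N7 changes its bond order), by one reactant molecule and by the RGD1 data set, computed anew at B3LYP-D3(BJ)/def2-SVP; nothing else is shared by rule. The numbers of the class are counted over 31 of the reactions of this class from the RGD1 data set that we have computed anew, each with a path of our own that joins its two ends.

Where does this set sit in energy? My anchor is a median barrier of the class of 84.1 kcal/mol in electronic energy above the minimum at the reactant end of the path. The spread around it runs from a 10th-percentile barrier of the class of 68.0 kcal/mol to a 90th-percentile barrier of the class of 101.0 kcal/mol.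

What does the card say when this molecule is kept out of the count? Here the class card's estimate of 84.9 kcal/mol for the barrier in electronic energy above the minimum at the reactant end of the path at ωB97M-V/def2-TZVP//B3LYP-D3(BJ)/def2-SVP in the gas phase, made without this reaction, came out 4.3 kcal/mol too high. How good is such an estimate over the whole set? The count yields a mean absolute error of 12.4 kcal/mol for the card's own estimate of the barrier in electronic energy (the median of the other members), each member left out in turn.

The lengths remain. I take the three bonds one at a time. At the low end, the set has a 10th-percentile C3-C1 length of 1.68 Å at the transition states of the class, a 10th-percentile C6-C3 length of 1.76 Å and a 10th-percentile N7-C1 length of 1.50 Å.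

For the new carbon-carbon bond, the class card's estimate of 1.95 Å for C3-C1 at the transition state, made without this reaction, came out 0.09 Å too short. For the ring bond, the class card's estimate of 2.12 Å for C6-C3 at the transition state, made without this reaction, came out 0.08 Å too long. For the bond from nitrogen to the acetyl carbon, the class card's estimate of 1.59 Å for N7-C1 at the transition state, made without this reaction, came out 0.17 Å too short.

What does this molecule's own saddle point look like? The optimised structure has C3-C1 at 2.04 Å and C6-C3 at 2.04 Å and N7-C1 at 1.76 Å at the transition state.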